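What barrier and what transition state belong to the step `Cc1ccc(/[N:3]=[CH:1]/[CH:9]=[N+:2]=[N-:7])cc1>>Cc1ccc(-[n:3]2[cH:1][cH:9][n:2][n:7]2)cc1`?

The forecaster could see the two structures, the bond that forms, the level and the medium, but it could see no number of the calculation. The step drawn here, read from left to right, is a ring closure of an alpha-diazoimine to a 1,2,3-triazole.

The drawing gives the following. On the left, N3 carries a benzene ring with a methyl group opposite it, and N3 is drawn double-bonded to C1. C1 is joined to C9, and C9, N2 and N7 make up the diazo group, with a positive formal charge on N2 and a negative one on N7. C1 and C9 each carry one hydrogen. On the right, the same five atoms N3, C1, C9, N2 and N7 make up a five-membered ring, and the benzene ring stays on N3. The bond that must form is N3-N7, and no bond is drawn as breaking.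

The forecaster reasoned that N7, the end of the diazo group, would be nucleophilic and would attack N3 in a pericyclic closure, but this polarity is probably mistaken: N7 is the diazo group's electrophilic end, and in the usual picture the lone pair of N3 attacks it. The forecaster thought that the chain, once planar about C1-C9, would bring N3 and N7 close together. The forecaster assumed that the aryl group on N3 would slightly lower the nucleophilicity of that nitrogen. It reasoned that an aromatic product would make the step strongly downhill, so the transition state should resemble the reactant. The new bond should still be long there, and the chain should still be largely open. The forecaster concluded that the barrier should be that of a pericyclic closure to an aromatic product, with an early transition state.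

The calculation locates a transition state with a single imaginary frequency of 164i cm-1, and the path runs in one stage. Unless something else is named, an energy here is an electronic energy at ωB97M-V/def2-TZVP on geometries from B3LYP-D3(BJ)/def2-SVP in the gas phase, and a barrier is counted from the minimum at the reactant end of the path. For the height of the climb, the answer is a barrier of 9.5 kcal/mol in electronic energy above the minimum at the reactant end of the path at ωB97M-V/def2-TZVP//B3LYP-D3(BJ)/def2-SVP in the gas phase. The blind forecast of 13.0 kcal/mol for the barrier in electronic energy above the minimum at the reactant end of the path at ωB97M-V/def2-TZVP//B3LYP-D3(BJ)/def2-SVP in the gas phase came out 3.5 kcal/mol too high. The step as a whole comes with a -23.7 kcal/mol reaction energy in electronic energy between the minima at the two ends of the path at ωB97M-V/def2-TZVP//B3LYP-D3(BJ)/def2-SVP in the gas phase.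

Turning to the new bond, the optimised structures have N3-N7 measuring 1.35 Å at the product end of the path and N3-N7 measuring 2.28 Å at the transition state. The forecast of 2.05 Å for N3-N7 came out 0.23 Å too short.

What remains is the look of the saddle point. By bond order is meant the Wiberg bond order in the IAO basis, by charge the IAO charge, at B3LYP-D3(BJ)/def2-SVP. Along the chain, the structure shows a bond order of 1.23 for C1-C9 at the transition state, a bond order of 1.65 for N3-C1 and a bond order of 2.23 for N2-N7. The link that closes the ring has a bond order of 0.31 for N3-N7, and N3-N7 has made 21% of its change in bond order. The blind forecast that the transition state would be early holds: this is an early transition state.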